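Let us start with what we can read off the board: `CC[N-:6]/[N+:2](C)=[N:3]/C.C1[CH:9]=[CH:1]1>>CC[N:6]1[N:2](C)[N:3](C)[C@@H:9]2C[C@H:1]12`. The left partner is a chain of three nitrogens. N6 carries an ethyl group and a formal negative charge, N2 in the middle carries a methyl group and a formal positive charge, and N3 carries a methyl group and a double bond to N2. The other molecule is a three-membered carbon ring, with C9 and C1 joined by a double bond and a methylene group bonded to both. N3 forms a new bond to C9, and N6 forms a new bond to C1. N3-N2 drops to a single bond, and so does C9-C1. The drawn product holds a five-membered ring fused to a three-membered ring.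

The step drawn here, read from left to right, is a 1,3-dipolar cycloaddition of an azimine to an alkene.

What would one look for in these structures? For the barrier, the forecaster reasoned that the small ring would need little distortion on the alkene side. It reasoned that the alkyl groups on N3 and N6 would raise the dipole's highest occupied orbital and help its interaction with the alkene. It thought that bending at the dipole would work against this. For the reaction energy, the forecaster reasoned that two pi bonds would be exchanged for two carbon-nitrogen sigma bonds. It expected a further gain as the three-membered ring lost its double bond. It thought that the lone pairs on three adjacent nitrogens would repel one another and offset part of this.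

Now we need an energy on the board. Barriers are counted from the separated molecules; unless something else is named they are given in electronic energy, in the gas phase, at ωB97M-V/def2-TZVP//B3LYP-D3(BJ)/def2-SVP. Our reference for this saddle point is a barrier in electronic energy above the separated molecules at ωB97M-V/def2-TZVP//B3LYP-D3(BJ)/def2-SVP in the gas phase that comes to 12.6 kcal/mol. On the climb itself, the blind forecast of 9.0 kcal/mol for the barrier in electronic energy above the separated molecules at ωB97M-V/def2-TZVP//B3LYP-D3(BJ)/def2-SVP in the gas phase was 3.6 kcal/mol too low.

Next we hold the geometries still and change the level. The barrier in electronic energy above the separated molecules in the gas phase, always with the saddle point and the minima on both sides as optimised at B3LYP-D3(BJ)/def2-SVP, comes to 7.7 kcal/mol at B3LYP-D3(BJ)/def2-SVP, 12.8 kcal/mol at M06-2X/def2-TZVP, 7.1 kcal/mol at PBE0-D3(BJ)/def2-SVP, 12.6 kcal/mol at ωB97X-D/6-311+G(d,p) and 12.6 kcal/mol at ωB97M-V/def2-TZVP. Going through the shifts in turn, in electronic energy in the gas phase, the change from B3LYP-D3(BJ)/def2-SVP to M06-2X/def2-TZVP//B3LYP-D3(BJ)/def2-SVP raises the barrier, counted from the separated molecules, by 5.1 kcal/mol. Next on the board, in electronic energy in the gas phase, the change from B3LYP-D3(BJ)/def2-SVP to ωB97X-D/6-311+G(d,p)//B3LYP-D3(BJ)/def2-SVP raises the barrier, counted from the separated molecules, by 4.9 kcal/mol. And for the last one, in electronic energy in the gas phase, the change from B3LYP-D3(BJ)/def2-SVP to PBE0-D3(BJ)/def2-SVP//B3LYP-D3(BJ)/def2-SVP moves the barrier, counted from the separated molecules, by 0.6 kcal/mol, which counts as about the same.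

Where does the step lead? We write down a reaction energy in electronic energy between the minima at the two ends of the path at ωB97M-V/def2-TZVP//B3LYP-D3(BJ)/def2-SVP in the gas phase that comes to -52.6 kcal/mol. We add a reaction energy in electronic energy between the minima at the two ends of the path at B3LYP-D3(BJ)/def2-SVP in the gas phase that comes to -48.0 kcal/mol. We finish with a reaction energy in electronic energy between the separate, relaxed molecules of the two sides at ωB97M-V/def2-TZVP//B3LYP-D3(BJ)/def2-SVP in the gas phase that comes to -58.3 kcal/mol. The blind forecast of -45.0 kcal/mol for the reaction energy in electronic energy between the separate, relaxed molecules of the two sides at ωB97M-V/def2-TZVP//B3LYP-D3(BJ)/def2-SVP in the gas phase was 13.3 kcal/mol too high.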